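As drawn in `C[CH3:2].O=[C:8](O)[NH2:4]>>C[CH2:2][C:8](=O)O.[NH3:4]`, a methyl group sits on C2, beside H2 and two further hydrogens, and C8 bears a doubly bonded oxygen, a hydroxyl group and the amino nitrogen N4. Sorted by what happens to the bonds, this step stands with steps that start from two molecules, from a public data set, recomputed at one level, in which likewise a carbon-carbon bond forms, a hydrogen-nitrogen bond forms, a carbon-hydrogen bond breaks and a carbon-nitrogen bond breaks. Of a structure only the changing bonds, and which of them have an atom in common, decide on membership; 10 non-hydrogen atoms is the largest member's size.

What are the two molecules? One is ethane: C2 is one of its two carbons, and the methyl group on C2 is the other. The second molecule is carbamic acid, whose single carbon C8 bears no hydrogen, while its nitrogen N4 carries two hydrogens.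

Which bonds change, and between which atoms? In ethane, C2-H2 breaks. In carbamic acid, C8-N4 breaks. Between the two molecules, C2-C8 forms, joining carbon to carbon, and H2-N4 forms, joining the hydrogen from ethane to the nitrogen.

How do the reacting atoms stand at the saddle point? C2, H2, N4 and C8, in that sequence, form a ring of four atoms there.

What is new in the products? C2 now bears the carboxylic acid group of C8 in the place of H2, which gives propanoic acid. N4 now bears the former H2 as the third hydrogen of ammonia.

Measured from the separated molecules, the two barriers share one level, B3LYP-D3(BJ)/def2-SVP, which also gave geometries and harmonic frequencies; each gas counts as ideal, 1 atm, 298.15 K; in this class two molecules meet at the saddle point. From electronic to Gibbs free energy a barrier adds three changes: zero-point energy, thermal enthalpy, and entropy times minus the temperature. This step has an electronic barrier of 81.6 kcal/mol; in free energy it stands at 89.9 kcal/mol: a correction of +8.3 kcal/mol. Two molecules become one unit at the saddle point, so free motion turns into vibration: the entropy term alone comes to +11.3 kcal/mol. 130 steps counted for the class: a median correction of +9.7 kcal/mol, four in five between +8.3 kcal/mol and +11.2 kcal/mol; this step's correction lies at the lower end of that range. To estimate a further step of this class, add 9.7 kcal/mol to its electronic barrier and expect to be within 1.5 kcal/mol, as for at least four in five counted steps. Tried on this step: 81.6 kcal/mol and 9.7 kcal/mol add up to 91.3 kcal/mol; the calculation gives 89.9 kcal/mol: 1.4 kcal/mol off, inside the margin.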